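The trifluoromethyl member is drawn as `C[C:2]1=[C:6](C(F)(F)F)[C:10](=[O:1])[C:8](=[O:3])[O:7]1>>C[C:2]([C:6](C(F)(F)F)=[C:10]=[O:1])=[O:7].[C-:8]#[O+:3]`, and the formyl member as `C[C:2]1=[C:6](C=O)[C:10](=[O:1])[C:8](=[O:3])[O:7]1>>C[C:2]([C:6](C=O)=[C:10]=[O:1])=[O:7].[C-:8]#[O+:3]`. The two reactions shown share their class: either one, taken from left to right as drawn, is a loss of carbon monoxide from a furan-2,3-dione to an alpha-oxoketene.

A single group separates the two structures: the trifluoromethyl member carries a trifluoromethyl group on C6 where the formyl member carries a formyl group. On the left-hand side of each reaction stands one molecule, a five-membered ring of C2, C6, C10, C8 and O7, with a methyl group on C2, a ring double bond C6-C2, and the carbonyl oxygens O1 on C10 and O3 on C8. On the right-hand side stand two molecules: an open chain in which C2 carries the methyl group and O7 as a ketone, and C6 joins C2 to the ketene unit of C10 and O1; and carbon monoxide, made of C8 and O3. Two bonds are gone in both members, O7-C8 and C8-C10, and the ring is open. O7-C2 rises to a double bond, and C10-C6 rises to a double bond. C6-C2 drops to a single bond. C8-O3 rises to a triple bond, with a formal negative charge on C8 and a formal positive charge on O3. The changed group stands on C6 on each side, directly on an atom whose bonds change; C6 holds neither broken bond, and its neighbour C10 is an end of C8-C10.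

The four reaction energies are computed at B3LYP-D3(BJ)/def2-SVP for the gas phase; reaction energies are ranked with their signs, the more negative being the lower, and not ranked at 1.0 kcal/mol or less apart; reactants and products keep the structures optimised at B3LYP-D3(BJ)/def2-SVP, where their harmonic frequencies are computed as well; one definition serves both members: right-hand side less left-hand side, taken between the separate, relaxed molecules of the two sides; each free energy is that of ideal gases at 1 atm and 298.15 K; one molecule ends as two in both reactions: translation and rotation are gained at the cost of vibration, a gain of entropy that the free energy counts and the electronic energy does not. The reaction energies in electronic energy are 21.5 kcal/mol (the trifluoromethyl member) and 21.0 kcal/mol (the formyl member): a difference of 0.5 kcal/mol, too close to call. The trifluoromethyl member has a reaction energy of 6.7 kcal/mol in free energy, the formyl member one of 5.0 kcal/mol: the formyl member is lower in reaction energy by 1.7 kcal/mol. Subtracting the trifluoromethyl member's reaction energy from the formyl member's gives the energy of a formal exchange: the formyl member's reaction forwards, the trifluoromethyl member's backwards. The shifts from electronic energy to free energy are -14.8 kcal/mol (the trifluoromethyl member) and -16.0 kcal/mol (the formyl member); the difference between the two changes by 1.2 kcal/mol, from -0.5 kcal/mol to -1.7 kcal/mol. For 387 counted pairs from 281 reactions of the class, a reaction energy shifts by 15.7 kcal/mol in the median, a difference by 0.3 kcal/mol (sizes only); eight in ten differences change by 0.6 kcal/mol at most; a lower member is named in electronic energy in 227 pairs; in free energy that member stays lower in 219, gives way in none, and the call is too close in 8; the pairs counted for the class include this pair. For a pair of the class that was not counted, the difference in free energy can be put equal to the one in electronic energy, a rule that is off by 0.6 kcal/mol or less eight times out of ten; the lower member stays the lower in 219 of 227 pairs that can be ranked; a difference changes by 0.3 kcal/mol in the median, a reaction energy on its own shifts by 15.7 kcal/mol: at least twice as much; the counts compare one setting with the other and give no verdict on the harmonic treatment. This pair: a change of 1.2 kcal/mol in the difference, outside the 0.6 kcal/mol that covers eight pairs in ten; no ranking can be given in electronic energy; in free energy the formyl member is the lower.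

How often such an estimate holds was counted on some computed cases of the class; for further cases it may hold less often.

The electronic reaction energies are better taken from ωB97M-V/def2-TZVP, which on the same geometries gives +13.9 kcal/mol for the trifluoromethyl member and +13.4 kcal/mol for the formyl member. In free energy that makes -2.6 kcal/mol for the formyl member, which is downhill, not uphill.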